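Look at the board with me. `C[C:9](=O)[CH:10](C)[C:5](C)=[CH2:2]` is the one starting molecule of the first reaction. Read it from the left: a methyl group on the carbonyl carbon C9, which also carries the oxygen; then C10, a carbon with one hydrogen and a methyl group of its own; then C5, with another methyl group and a double bond out to the terminal methylene carbon C2. You are looking at a ketone and a carbon-carbon double bond in one chain, with C10 between the carbonyl carbon C9 and the alkene carbon C5. `O[N:7]=[CH2:3]` and `C/[CH:12]=[CH:1]\C` are the two starting molecules of the second reaction. The one with nitrogen is an oxime: the methylene carbon C3 is joined by a double bond to N7, and N7 bears a hydroxyl group. The other is an alkene of four carbons: C12 and C1 share the double bond, and each of them bears one methyl group and one hydrogen.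

What do these atoms become? `C[C:9](=O)[C:5]1(C)[CH2:2][CH:10]1C` is the product of the first reaction, still one molecule with the same atoms. Its core is a ring of three carbons, C5, C2 and C10. C5 now bears the acetyl group, made of C9, its oxygen and its methyl group, beside the methyl group it had from the start; C2 is a ring methylene; C10 keeps its hydrogen and its methyl group. Four bonds change. C10-C2 forms. C10 stays bonded to C5 and C5 stays bonded to C2, so the three carbons now close a ring. C9-C5 forms and C10-C9 breaks, and the acetyl group has moved from C10 to C5 in the same step. C5-C2 drops to a single bond. What is gone at the end is the carbon-carbon double bond of the start; what is new is the ring and a carbon, C5, with four carbon neighbours. The ketone is there at both ends, and all three methyl groups stay on the atoms that bore them at the start.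

`C[C@@H:12]1[CH2:3][N:7](O)[C@@H:1]1C` is the product of the second reaction: the two starting molecules have become one, built on a ring of four atoms, C12, C3, N7 and C1. Walk round it: C12 to C3, C3 to N7, N7 to C1, C1 back to C12. C12-C3 forms, and C1-N7 forms. C1-C12 drops to a single bond, and C3-N7 drops to a single bond. Each of the four labelled atoms keeps the neighbours it had at the start and gains one new neighbour. N7 still bears its hydroxyl group, and the methyl groups on C1 and C12 now sit on neighbouring ring carbons. What is gone at the end is both double bonds; what is new is a ring with nitrogen in it, which neither starting molecule had.

Now put the two arrows side by side. Each ends in one molecule with a ring that no starting structure held. In each, two bonds form, and in the calculation the reacting atoms at the transition state make a ring of four atoms. From there the drawings part. The ring of the first product holds three carbons, and the ring of the second holds three carbons and a nitrogen. The first reaction moves a whole group from one carbon to its neighbour and keeps its ketone; the second joins two skeletons, with every old link between atoms still in place and a hydroxyl group on the ring. Look again at the left of each arrow and at the labelled atoms: the second reaction starts from two molecules, the first reaction from one; in neither is a hydrogen among the atoms whose bonds form or break.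

The calculation follows each reaction from its starting side to its transition state. The first reaction's barriers are counted from the minimum at the reactant end of the path, the second's from the separated molecules; all stand at ωB97M-V/def2-TZVP on geometries from B3LYP-D3(BJ)/def2-SVP in the gas phase. Temperature 298.15 K; zero-point and thermal terms from a frequency calculation at B3LYP-D3(BJ)/def2-SVP.

From electronic energy to free energy, the first reaction's barrier in kcal/mol reads 81.0 (electronic energy), 78.7 (zero-point energy added), 78.3 (enthalpy), 80.3 (free energy, harmonic, 1 atm), 79.5 (free energy, low modes after Grimme, 1 M).

The second reaction's barrier in kcal/mol: electronic energy 68.3; with zero-point energy 68.7; enthalpy 68.1; free energy (harmonic, 1 atm) 80.4; free energy (low modes after Grimme, 1 M) 78.6.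

Keep in view how many molecules stand on the left of each arrow. Moving the standard state from 1 atm to 1 M lowers the free-energy barrier by 1.9 kcal/mol at 298.15 K (RT ln 24.46) where two molecules become one saddle point, as in the second reaction, and leaves it as it is where one species goes in, as in the first reaction. What is left of the last step once the standard state is set aside, -0.8 in the first reaction and +0.1 kcal/mol in the second, is the low modes' treatment after Grimme.

Now hold the chain that moves its acetyl group next to the two molecules that join into one ring: the first reaction's barrier is the higher by 12.7 kcal/mol in electronic energy; in free energy (low modes after Grimme, 1 M) no more than 1.0 kcal/mol lies between the two. Take the ketone with its new ring of three and the oxime and alkene with their new ring of four, and go through them kind by kind. Step by step, the first reaction's barrier less the second's changes by -2.7 with zero-point energy, by +0.2 on the way to enthalpy, by -10.3 on the way to free energy and by +1.0 kcal/mol in the last step: together -11.8 kcal/mol, from +12.7 kcal/mol in electronic energy to +0.9 kcal/mol in free energy (low modes after Grimme, 1 M); a plus raises the first reaction's barrier against the second's. The largest of the four parts is that of the step to free energy; the parts of the step to free energy and of the last step have opposite signs.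

Two molecules join in the second drawing, and one molecule rearranges in the first: from enthalpy to free energy (harmonic, 1 atm) the second reaction's barrier shifts by +12.3 and the first reaction's by +2.0 kcal/mol; 10.3 kcal/mol lies between the two steps, and the higher one is the second reaction's. One molecule, the ketone, goes in and is still one structure at its saddle point. The first reaction's step from enthalpy to free energy (harmonic, 1 atm), +2.0 kcal/mol, by its parts: 0.0 from translation, +0.1 from rotation, +1.9 kcal/mol from vibrations. Oxime and alkene are two molecules on the left of the arrow and one structure at their saddle point. Of the second reaction's step of +12.3 kcal/mol from enthalpy to free energy (harmonic, 1 atm), translation gives +10.6, rotation +4.9, the vibrations -3.2 kcal/mol. Side by side, with one structure on the left of the first arrow and two on the left of the second, translation and rotation, the motion of whole molecules, move the second reaction's barrier by +15.5 and the first reaction's by +0.1 kcal/mol: in the second reaction the vibrations give back a part of what the lost motion costs. Here, with the ketone on one side and the oxime and alkene on the other, the step from enthalpy to free energy is the higher for the reaction from two molecules, as in 100 of 100 pairs of this kind. Two molecules that move and turn freely become one structure at the saddle point; motions of whole molecules become vibrations, entropy is lost, and at 298.15 K that loss raises the free-energy barrier.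

For the pair on the board, with its three-membered ring and its four-membered ring as products, zero-point energy shifts the first reaction's barrier by -2.3 and the second reaction's by +0.4 kcal/mol; 2.7 kcal/mol lies between the two steps, and the lower one is the first reaction's.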